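We begin where the forecaster began: it could see the drawn structures and the two bonds that change, and it could see no number of the calculation. We put the step on the board: `Fc1cc2c(c(c1)F)[n:4]cc(C(=O)O)c2.c1cc([CH2:5][Br:2])ccc1F>>c1(F)cc2cc(C(O)=O)c[n+:4](c2c(F)c1)[CH2:5]c1ccc(cc1)F.[Br-:2]`. The change drawn is a displacement of halide from an alkyl halide by the ring nitrogen of a pyridine-type ring. On the left stand two neutral molecules, and on the right stand a cation and a bromide anion. N4-C5 forms and C5-Br2 breaks.

Now we retell the forecaster's thinking. The forecaster reasoned that the growing charge separation would find help only in the attraction within the developing ion pair. It thought the carboxylic acid group and the two ring fluorines would lower the basicity of the lone pair on N4. It expected the fluorine near N4 to add repulsion towards C5. The forecaster concluded that N4 would be a poor nucleophile. It expected the benzylic C5 and the bromide leaving group to compensate in part. It reasoned that bringing two molecules together would add a further free-energy cost to the electronic barrier.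

For the geometry, the forecaster pictured C5-Br2 as stretched by ionisation at the saddle point. It reasoned that benzylic looseness and the nearby fluorine would keep N4 somewhat back from C5.

Now we turn to the calculation. Both energies and geometries are those of OrbMol v2, which is a neural network potential. We fix the terms on the board: barriers start from the separate molecules, as gas-phase free energy (low modes treated after Grimme, 1 atm and 298 K), except where stated. Up goes a barrier that comes to 46.9 kcal/mol; the blind guess of 37.0 kcal/mol for the barrier proved 9.9 kcal/mol too low. The barrier belongs to a single initial conformer.

Next we look at the saddle point itself. For the lines that come, GFN2-xTB yielded charges and Wiberg bond orders. The optimised structure has an angle N4-C5-Br2 of 165° at the saddle point. Its two changing bonds carry an N4-C5 bond order of 0.54 at the saddle point and a C5-Br2 bond order of 0.25. Between the two partners, the substrate has given up charge at the transition state, and the fluorobenzyl bromide has taken up charge at the transition state.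

Now the lengths, and we write down C5-Br2 measuring 1.96 Å at the reactant end of the path. Beside it goes C5-Br2 measuring 2.70 Å at the saddle point, and the guess of 2.60 Å for C5-Br2 ended up 0.10 Å too short.

For the bond to nitrogen we note N4-C5 at 1.48 Å in the path's last minimum. The saddle point has N4-C5 measuring 1.85 Å at the saddle. The forecast of 2.05 Å for N4-C5 was 0.20 Å too long. The potential approximates ωB97M-V/def2-TZVPD.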